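`CC(=O)O[C:1]1=[CH:9][N:8](C)[C:4](=[O:7])[C:3]1=O`

Begin with the groups, and you will see what surrounds the bonds in question. An acetoxy group sits on C1, bound through its ester oxygen. C3, next to C1, carries a carbonyl oxygen, and C4, next to C3, carries the carbonyl oxygen O7. N8 bears a methyl group, and C9 bears one hydrogen. C1, C9, N8, C4 and C3 make up a five-membered ring.

Now the step as drawn: `CC(=O)O[C:1]1=[CH:9][N:8](C)[C:4](=[O:7])[C:3]1=O>>CC(=O)O[C:1](/[CH:9]=[N:8]/C)=[C:3]=O.[C-:4]#[O+:7]`. As drawn, from left to right, this step is a loss of carbon monoxide from a pyrrole-2,3-dione to an imidoylketene.

What has to change? Two bonds break, N8-C4 and C4-C3, and C4 leaves with O7 as carbon monoxide. In the open chain that remains, N8-C9 rises to a double bond, C3-C1 rises to a double bond, and C1-C9 drops to a single bond, while in the carbon monoxide C4-O7 rises to a triple bond.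

The saddle point of this step and the minima on both sides were optimised at B3LYP-D3(BJ)/def2-SVP, and every other level you meet today is a single point on those geometries. So you have three questions. How high is the barrier at the geometry's own level? What does each other level give for this same saddle point? How far does each stand from the geometry's own level?

For the numbers, unless the sentence names something else, read every energy as electronic energy at B3LYP-D3(BJ)/def2-SVP in the gas phase and every barrier as measured from the reactant at its lowest located minimum. This step has a barrier that comes to 48.0 kcal/mol in electronic energy above the reactant at its lowest located minimum at B3LYP-D3(BJ)/def2-SVP in the gas phase.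

Take the remaining levels by name. Two carry the functional name of the geometry's own level, and three carry another name. The pair opens with a barrier that comes to 44.9 kcal/mol in electronic energy above the reactant at its lowest located minimum at B3LYP/6-31G(d)//B3LYP-D3(BJ)/def2-SVP in the gas phase. What comes with its partner? There you meet a barrier that comes to 41.9 kcal/mol in electronic energy above the reactant at its lowest located minimum at B3LYP-D3(BJ)/def2-TZVP//B3LYP-D3(BJ)/def2-SVP in the gas phase. Now the three other names. The calculation brings a barrier that comes to 45.8 kcal/mol in electronic energy above the reactant at its lowest located minimum at M06-2X/def2-TZVP//B3LYP-D3(BJ)/def2-SVP in the gas phase. Next stands a barrier that comes to 51.1 kcal/mol in electronic energy above the reactant at its lowest located minimum at PBE0-D3(BJ)/def2-TZVP//B3LYP-D3(BJ)/def2-SVP in the gas phase. The third of them delivers a barrier that comes to 44.9 kcal/mol in electronic energy above the reactant at its lowest located minimum at ωB97M-V/def2-TZVP//B3LYP-D3(BJ)/def2-SVP in the gas phase.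

Now the reaction energies, in the same order. Between the two sides of the step lies a 44.9 kcal/mol reaction energy in electronic energy between the separate, relaxed molecules of the two sides at B3LYP-D3(BJ)/def2-SVP in the gas phase. The pair brings a 39.0 kcal/mol reaction energy in electronic energy between the separate, relaxed molecules of the two sides at B3LYP/6-31G(d)//B3LYP-D3(BJ)/def2-SVP in the gas phase and a 35.3 kcal/mol reaction energy in electronic energy between the separate, relaxed molecules of the two sides at B3LYP-D3(BJ)/def2-TZVP//B3LYP-D3(BJ)/def2-SVP in the gas phase. The three other names bring a 34.5 kcal/mol reaction energy in electronic energy between the separate, relaxed molecules of the two sides at M06-2X/def2-TZVP//B3LYP-D3(BJ)/def2-SVP in the gas phase and a 45.8 kcal/mol reaction energy in electronic energy between the separate, relaxed molecules of the two sides at PBE0-D3(BJ)/def2-TZVP//B3LYP-D3(BJ)/def2-SVP in the gas phase, and then a 34.2 kcal/mol reaction energy in electronic energy between the separate, relaxed molecules of the two sides at ωB97M-V/def2-TZVP//B3LYP-D3(BJ)/def2-SVP in the gas phase.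

So how far does each level stand from the geometry's own? Start again with the pair: in electronic energy in the gas phase, the change from B3LYP-D3(BJ)/def2-SVP to B3LYP/6-31G(d)//B3LYP-D3(BJ)/def2-SVP lowers the barrier, counted from the reactant at its lowest located minimum, by 3.1 kcal/mol. For its partner, in electronic energy in the gas phase, the change from B3LYP-D3(BJ)/def2-SVP to B3LYP-D3(BJ)/def2-TZVP//B3LYP-D3(BJ)/def2-SVP lowers the barrier, counted from the reactant at its lowest located minimum, by 6.1 kcal/mol. Among the three other names, in electronic energy in the gas phase, the change from B3LYP-D3(BJ)/def2-SVP to M06-2X/def2-TZVP//B3LYP-D3(BJ)/def2-SVP lowers the barrier, counted from the reactant at its lowest located minimum, by 2.2 kcal/mol. With the next one, in electronic energy in the gas phase, the change from B3LYP-D3(BJ)/def2-SVP to PBE0-D3(BJ)/def2-TZVP//B3LYP-D3(BJ)/def2-SVP raises the barrier, counted from the reactant at its lowest located minimum, by 3.1 kcal/mol. And for the third, in electronic energy in the gas phase, the change from B3LYP-D3(BJ)/def2-SVP to ωB97M-V/def2-TZVP//B3LYP-D3(BJ)/def2-SVP lowers the barrier, counted from the reactant at its lowest located minimum, by 3.1 kcal/mol.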